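Look first at what stays the same on both sides of the step: the benzene ring with its acid arm, the second benzene ring with its fluorine and its chlorophenyl group, and the amide that links the two. Here is the molecule: `[c:3]1(CC(O)=[O:5])cccc[c:8]1[NH:2][C:6](=[O:7])[c:4]1c(c(ccc1)-c1ccc(cc1)Cl)F`. No bond forms or breaks: this is a turn about the bond from carbon to nitrogen in an N-aryl amide.

The bond to watch is C6-N2. On the carbon side sit O7 and the ring atom C4, and the fluorine stands on the ring atom beside C4, with the chlorophenyl group on the next ring atom along. On the nitrogen side sit H2 and the ring atom C8. Beside C8 in its ring lies C3, and from C3 a methylene group leads to the carboxylic acid, whose carbonyl oxygen carries the label O5. The energies and geometries are those of OrbMol v2, a neural network potential.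

The drawing gives you the connections and leaves the shape open, so take the open matters one question at a time. Which partner of N2 faces O7? At the start C8 stands on the side of O7, and at the end H2 does. And on the way across? At the saddle point C8 and H2 straddle the carbonyl plane and lean away from O7. Now put that in angles. The torsion angle O7-C6-N2-H2 runs from about 180° at the start to 112° in the transition structure and to about 10° at the end. At the transition state the dihedral angle O7-C6-N2-C8 comes to -111°; it is about -5° at the start and about -170° at the end. Does N2 keep its three bonds in one plane? The sum of the three bond angles at N2 moves from 360° through about 345° in the transition state to 360°. Only one of the two paths over the top was calculated.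

What does the turning bond itself do? At the start C6-N2 is 1.36 Å, at the saddle point 1.43 Å, at the end 1.37 Å. And its neighbours on the carbon? At the start C6-O7 is 1.22 Å, at the saddle point 1.20 Å, at the end 1.21 Å. C6-C4 goes from 1.51 Å at the start to 1.51 Å at the saddle point and to 1.50 Å at the end. What of the acid arm on the adjacent ring atom? Follow H2 and O5 through the step. The distance H2···O5 goes from 2.0 Å through 2.1 Å at the saddle to 3.0 Å. Does the motion stay on one bond? C8-N2 turns as well on the way. The departure from flat about C8-N2 is about 35° at the start, about 15° at the transition state and about 40° at the end. Does the ring at the far side of the carbonyl stay put? The group joined through C6-C4 turns as well.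

How much does all this cost? Counting starts at the starting minimum, in gas-phase electronic energy, except where stated. The path passes through a saddle point 15.9 kcal/mol above the start in electronic energy and carries a free energy barrier of 15.8 kcal/mol at 298 K and one atmosphere (Grimme's treatment of low modes). One initial conformer stands behind the barrier. Where does it finish? The step ends 5.0 kcal/mol above its start in electronic energy. The same profile holds a barrier of 10.9 kcal/mol in electronic energy for the way back. In free energy at 298 K, the end minus the start is 4.4 kcal/mol. OrbMol v2 imitates ωB97M-V with def2-TZVPD.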